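`CC(C)C[C:9]#[N+:1][N-:4][CH:8]=[CH2:2]`

Which bonds have to be made between C9, N1, N4, C8 and C2, and which have to be broken, in `CC(C)C[C:9]#[N+:1][N-:4][CH:8]=[CH2:2]>>CC(C)C[C:9]1=[N:1][N:4]=[CH:8][CH2:2]1`?

The step drawn here, read from left to right, is a 1,5-electrocyclisation of an N-vinyl nitrile imine.

What is the reactant as drawn? Its reacting atoms form an open chain of five atoms, in the order C9, N1, N4, C8, C2. C9 is joined to N1 by a triple bond, N1 to N4 by a single bond, N4 to C8 by a single bond, and C8 to C2 by a double bond. N1 carries a formal positive charge and N4 a formal negative charge, and the molecule as a whole is neutral.

What sits on these five atoms? C9 carries an isobutyl group, attached through that group's methylene carbon. N1 and N4 carry neither hydrogen nor substituent, and each is bonded to its two neighbours in the chain alone. C8 carries one hydrogen. C2 is the methylene end of the vinyl group and carries two hydrogens.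

What has to change along the chain? Its two ends meet: C9-C2 forms, and this is the one new bond of the step. No bond of the chain breaks outright. C9-N1 drops to a double bond. C8-C2 drops to a single bond. N4-C8 rises to a double bond. No hydrogen changes its atom.

What is new in the product? The product, `CC(C)C[C:9]1=[N:1][N:4]=[CH:8][CH2:2]1`, is a five-membered ring closed by C9-C2, with two nitrogens side by side and two double bonds in the ring. Its drawing holds no formal charge. C2 is now a ring methylene bonded to two carbons, and C9 is a ring carbon bearing the isobutyl group.

Counted from the reactant at its lowest located minimum; in this class one molecule passes through the saddle point; all at B3LYP-D3(BJ)/def2-SVP, geometries and harmonic frequencies too, as an ideal gas at 298.15 K and 1 atm. From electronic to Gibbs free energy a barrier adds three changes: zero-point energy, thermal enthalpy, and entropy times minus the temperature. A correction of +0.1 kcal/mol leads from 18.4 kcal/mol in electronic energy to 18.5 kcal/mol in free energy. The entropy term alone comes to +1.6 kcal/mol: a single molecule keeps its translation and nearly all its rotation on the way to the saddle point. Over 99 counted reactions of the class: a median of +0.7 kcal/mol, -0.1 kcal/mol to +1.2 kcal/mol for four in five; here it lies inside that range. What to try on a further reaction of the class: add 0.7 kcal/mol, allow a margin of 0.8 kcal/mol; at least four cases in five stayed inside that. Here: 18.4 kcal/mol plus 0.7 kcal/mol makes 19.1 kcal/mol, against 18.5 kcal/mol computed: 0.6 kcal/mol apart, inside the margin.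

How often such an estimate holds was counted on some computed cases of the class; for further cases it may hold less often.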